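`CCOc1cc[c:8]([O:3]/[C:1](C(F)(F)F)=[N:9]/C)cc1`

Keep C8-N9, the bond to be made, and C8-O3, the bond to be broken, in view as you read the reaction as drawn: `CCOc1cc[c:8]([O:3]/[C:1](C(F)(F)F)=[N:9]/C)cc1>>CCOc1cc[c:8]([N:9](C)[C:1](C(F)(F)F)=[O:3])cc1`. As drawn, from left to right, this step is a Chapman rearrangement.

What is the reactant? Look at the left side and take the ring as your anchor. It is a benzene ring of six carbons, with an ethoxy group on one carbon. The carbon directly opposite that one is C8, and C8 bears O3. Now follow the chain outward from the ring. O3 links C8 to C1. C1 carries a trifluoromethyl group and has a double bond to N9. N9 bears a methyl group and has no hydrogen. You can now read the chain from end to end: C8, O3, C1, N9. Those are the four labelled atoms, and both bonds you are watching join atoms of this chain.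

What has to happen at C8? C8-N9 forms and C8-O3 breaks. C8 keeps its two neighbours in the ring, and the ethoxy group stays on its own carbon. What about the two bonds inside the chain? O3-C1 rises to a double bond. C1-N9 drops to a single bond. The trifluoromethyl group stays on C1, and the methyl group stays on N9. Reactant and product have the same atoms.

And what is new in the product? It is an amide: N9 now bears the ring, the methyl group and C1, while O3 is a carbonyl oxygen with C1 as its one neighbour.

Electronic energies in the gas phase, barriers from the reactant at its lowest located minimum; both levels on geometries from B3LYP-D3(BJ)/def2-SVP. The barrier of this step: 45.8 kcal/mol at B3LYP-D3(BJ)/def2-SVP; 43.9 kcal/mol at B3LYP-D3(BJ)/def2-TZVP; the move, -1.9 kcal/mol. The class's own record, 117 steps computed alike: a median move of -0.5 kcal/mol, eight of ten from -1.8 kcal/mol to +0.1 kcal/mol: this step lies under the lower end of that span. Between B3LYP-D3(BJ)/def2-SVP and B3LYP-D3(BJ)/def2-TZVP the class's median move is small, -0.5 kcal/mol: on a next step of this class computed alike it is the allowance that counts: 1.3 kcal/mol around the barrier at B3LYP-D3(BJ)/def2-SVP with the median added, as in eight of ten or more of these steps. This step's own sum, 45.3 kcal/mol, misses its barrier at B3LYP-D3(BJ)/def2-TZVP by 1.4 kcal/mol: more than the allowance; taken as it is, the barrier at B3LYP-D3(BJ)/def2-SVP misses that at B3LYP-D3(BJ)/def2-TZVP by 1.9 kcal/mol; this step is itself among the 117 steps counted.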